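The question is how the azide `C=CCN=[N+]=[N-]` can add to the alkene `C=C(C)C`, and what the calculation says on the two ways round. Both paths start from the same two molecules, labelled `C=CC[N:7]=[N+:5]=[N-:6]` and `C[C:4](C)=[CH2:2]`. In the azide, N7 carries the allyl group, N5 is the central nitrogen and N6 the terminal one. In the alkene, C4 carries the two methyl groups and C2 is the methylene end. The fork lies in which carbon meets which nitrogen. On the substituted carbon at substituted nitrogen path, `C=CC[N:7]=[N+:5]=[N-:6].C[C:4](C)=[CH2:2]>>C=CC[N:7]1[N:5]=[N:6][CH2:2][C:4]1(C)C`, N7-C4 and N6-C2 are the new bonds, and the product is `C=CC[N:7]1[N:5]=[N:6][CH2:2][C:4]1(C)C`, with the methyl groups on the ring carbon bonded to N7. On the substituted carbon at terminal nitrogen path, `C=CC[N:7]=[N+:5]=[N-:6].C[C:4](C)=[CH2:2]>>C=CC[N:7]1[N:5]=[N:6][C:4](C)(C)[CH2:2]1`, N7-C2 and N6-C4 are the new bonds, and the product is `C=CC[N:7]1[CH2:2][C:4](C)(C)[N:6]=[N:5]1`, with the methyl groups on the ring carbon bonded to N6. Each product holds a five-membered ring of the three nitrogens and the two alkene carbons. On either path C2-C4 drops to a single bond, and N7-N5 drops to a single bond too.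

Three things are open. How far have the new bonds come at each transition state? How high is each barrier, and does the calculation separate them? What differs between the two saddle points?

Charges are IAO charges and bond orders are Wiberg bond orders in the IAO basis, at B3LYP-D3(BJ)/def2-SVP. At each transition state the reacting atoms form a ring of five atoms. Where C4 meets N7, N7-C4 has made 30% of its change in bond order at the transition state of the substituted carbon at substituted nitrogen path, and N6-C2 has made 38% of its change in bond order. Where C2 meets N7, N7-C2 has made 33% of its change in bond order at the transition state of the substituted carbon at terminal nitrogen path, and N6-C4 has made 34% of its change in bond order. As for the position of the two saddle points on the way to the products, the transition state is early in both paths.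

Now the heights. What follows is electronic energy at ωB97M-V/def2-TZVP on geometries from B3LYP-D3(BJ)/def2-SVP in the gas phase wherever nothing else is named, with each barrier counted from the separated molecules. In the calculation, the barrier in electronic energy above the separated molecules at ωB97M-V/def2-TZVP//B3LYP-D3(BJ)/def2-SVP in the gas phase on the substituted carbon at terminal nitrogen path, 21.9 kcal/mol, and that on the substituted carbon at substituted nitrogen path, 21.1 kcal/mol, are about the same. Stated as a gap, the barrier in electronic energy above the separated molecules at ωB97M-V/def2-TZVP//B3LYP-D3(BJ)/def2-SVP in the gas phase of the substituted carbon at substituted nitrogen path and that of the substituted carbon at terminal nitrogen path lie 0.8 kcal/mol apart, which counts as about the same. For the fork itself, the substituted carbon at substituted nitrogen path and the substituted carbon at terminal nitrogen path lie too close to name a winner.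

What, then, differs between the two saddle points? Charge is one place to look. At N7, the charge on N7 at the transition state of the substituted carbon at substituted nitrogen path, -0.23 e, is more negative than that at the transition state of the substituted carbon at terminal nitrogen path, -0.20 e. At N6, the charge on N6 at the transition state of the substituted carbon at terminal nitrogen path, -0.19 e, and that at the transition state of the substituted carbon at substituted nitrogen path, -0.18 e, are about the same. The alkene carbons carry a charge of 0.09 e on C4 at the transition state of the substituted carbon at substituted nitrogen path and a charge of -0.30 e on C2. The same two carbons, paired the other way round, carry a charge of 0.03 e on C4 at the transition state of the substituted carbon at terminal nitrogen path and a charge of -0.26 e on C2.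

Each path also ends in its own product ring. For those two products, the reaction energy in electronic energy between the separate, relaxed molecules of the two sides at ωB97M-V/def2-TZVP//B3LYP-D3(BJ)/def2-SVP in the gas phase on the substituted carbon at substituted nitrogen path, -30.9 kcal/mol, is higher than that on the substituted carbon at terminal nitrogen path, -32.4 kcal/mol. A second comparison of the two saddle points completes the answer: the barrier in electronic energy above the separated molecules at B3LYP-D3(BJ)/def2-SVP in the gas phase on the substituted carbon at terminal nitrogen path, 15.0 kcal/mol, and that on the substituted carbon at substituted nitrogen path, 14.1 kcal/mol, are about the same.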